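I start with the drawing. `N(c1ccc(C#N)cc1)c1nc(ccc1F)N([C:3]([O:9][C:6]([CH3:1])(C)C)=[O:4])c1c(cc(/C=C/C#N)cc1F)F>>C[C:6](=[CH2:1])C.c1(N(c2nc(Nc3ccc(cc3)C#N)c(cc2)F)[C:3](=[O:9])[OH:4])c(F)cc(/C=C/C#N)cc1F` C6 is a quaternary carbon: it carries two methyl groups, the methyl carbon C1, and O9. O9 joins C3. C3 is the carbonyl carbon, double-bonded to O4 and single-bonded to a nitrogen. That nitrogen carries a pyridine ring and a difluorophenyl ring. On the right stand isobutene and a carbamic acid.

The reaction is a loss of isobutene from a tert-butyl carbamate.

Now I list the changes. O4-H1 forms. C6-O9 breaks. C1-H1 breaks. C3-O4 falls to a single bond. O9-C3 rises to a double bond. C6-C1 turns into a double bond.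

Two questions come next. How far has C6-O9 stretched at the transition state? How close does H1 stand to O4 there?

I take the two breaking bonds, and the drawn molecule gives a C6-O9 length of 1.47 Å at the path's reactant end and a C1-H1 distance of 1.09 Å at the path's start. The saddle point has lengths of 1.44 Å for O4-H1 and 2.25 Å for C6-O9 and 1.23 Å for C1-H1. The forming bond comes to an O4-H1 distance of 0.98 Å at the product end of the path.

Distances alone leave me short of a measure for each bond. A note on that measure: GFN2-xTB yielded the bond orders, of Wiberg's kind. Around H1 I read a bond order of 0.25 for O4-H1 at the transition state and a bond order of 0.57 for C1-H1. The breaking bond at O9 comes in with a bond order of 0.17 for C6-O9. Around C3 I read a bond order of 1.38 for C3-O4 and a bond order of 1.47 for O9-C3. On the isobutene side I read a bond order of 1.35 for C6-C1.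

That settles the geometry, and I move to the energy. How high is the barrier?

A neural network potential named OrbMol v2 gave coordinates and energies. The potential imitates ωB97M-V with def2-TZVPD. Every electronic energy includes a correction from a small network taught on related steps at the potential's target DFT level. For the energies, the measure is gas-phase electronic energy, from the reactant-side minimum. The step costs a 39.1 kcal/mol barrier. One question remains: what is the balance of the whole step? I have an energy of reaction of 9.9 kcal/mol from the first minimum to the last, with the products still together as one complex. The barrier is that of a single starting conformer. Zero-point energy is left out of the electronic energies, while a hydrogen moves in this step.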